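Two groups sit on the reacting atoms in `COC(OC)[C:4](=[CH2:9])[CH2:6][O:5][C:2](OC)=[S:3]>>COC(OC)[C:4]([CH2:9][S:3][C:2](OC)=[O:5])=[CH2:6]`: a dimethoxymethyl group on C4 and a methoxy group on C2. As drawn, from left to right, this step is a concerted [3,3] rearrangement of an O-allylic thiono compound to the S-allylic thiolo compound. In the reactant `[CH2:9]=[C:4]([CH2:6][O:5][C:2](=[S:3])OC)C(OC)OC`, C4 is double-bonded to the methylene end C9 and single-bonded to the methylene carbon C6. C6 carries O5, and O5 joins it to C2, which is double-bonded to S3 and also bears the methoxy group. The new bond S3-C9 forms and O5-C6 breaks. C4-C9 drops to a single bond and C6-C4 rises to a double bond; S3-C2 drops to a single bond and C2-O5 rises to a double bond. At the saddle point, S3, C2, O5, C6, C4 and C9 form a ring of six atoms, in a chair shape. The product `[CH2:6]=[C:4]([CH2:9][S:3][C:2](=[O:5])OC)C(OC)OC` carries sulfur on C9, with S3 bridging to C2, and O5 is now the carbonyl oxygen on C2. Electronic energies in the gas phase, barriers from the reactant at its lowest located minimum; both levels on geometries from B3LYP-D3(BJ)/def2-SVP. This step's barrier reads 31.4 kcal/mol at M06-2X/def2-TZVP and 30.1 kcal/mol at ωB97M-V/def2-TZVP, a move by -1.3 kcal/mol. Over 201 steps of the class, computed alike, that change has a median of -1.1 kcal/mol; its middle eight tenths run from -1.5 kcal/mol to -0.6 kcal/mol: this step lies inside that span. For a next step of this class computed alike, add the class's median to its barrier at M06-2X/def2-TZVP and allow 0.5 kcal/mol either way for the barrier at ωB97M-V/def2-TZVP: it held in eight of ten or more of these steps. Taken as it is, this step's barrier at M06-2X/def2-TZVP misses the one at ωB97M-V/def2-TZVP by 1.3 kcal/mol; the class's median added gives a sum of 30.3 kcal/mol, 0.2 kcal/mol away: within the allowance. This step is itself among the 201 steps counted.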